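Which bonds change in the step `COc1ccc([C:2](=[CH2:3])[CH2:4][O:1][S@@:6](C)=O)cc1>>COc1ccc([C:2]([CH2:3][S@:6](C)(=O)=[O:1])=[CH2:4])cc1`, and how high is its barrier?

The ring of the reacting atoms at the saddle point has five members: S6, O1, C4, C2 and C3. As drawn, from left to right, this step is a [2,3] rearrangement of an allyl sulfinate to an allyl sulfone.

The allyl unit consists of three carbons, C3, C2 and C4, with C2 in the middle. C2 carries a para-methoxyphenyl group, and C3 and C4 each bear two hydrogens. In the reactant, C3 is the terminal alkene carbon, doubly bonded to C2, while C4 is singly bonded to C2 and bears O1. O1 links C4 to the sulfur S6, which is drawn with a defined configuration and has three neighbours: O1, a methyl group and a second oxygen, doubly bonded to it.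

The C4-O1 bond breaks and the C3-S6 bond forms in the same step. C3-C2 drops to a single bond and C2-C4 rises to a double bond. O1-S6 gains double-bond character. What is new in the product is a sulfur with four neighbours, two oxygens among them, attached through the new bond to C3, and a terminal alkene carbon at C4.

One level throughout, B3LYP-D3(BJ)/def2-SVP, gas phase, geometries and harmonic frequencies included; in this class one molecule passes through the saddle point; each barrier is taken from the reactant at its lowest located minimum. No vibration is ever at rest; what all of them keep at absolute zero is the zero-point energy, and its change enters the barrier. The electronic barrier of this step, 35.6 kcal/mol, becomes 34.3 kcal/mol with zero-point energy: the correction amounts to -1.3 kcal/mol. The class is counted over 48 steps: their median correction is -1.1 kcal/mol, and four in five of them fall between -1.4 kcal/mol and -0.9 kcal/mol; the step told here lies inside that range. With only the electronic barrier of a further step in hand: take off 1.1 kcal/mol, keep 0.3 kcal/mol as margin; at least four of five counted steps lay inside. For this step the median correction gives 34.5 kcal/mol, the computed barrier 34.3 kcal/mol: a gap of 0.2 kcal/mol, inside the margin.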